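`O=[N+]([O-])/[CH:8]=[CH:5]/[CH:4]=[CH2:1].O=C1C[C:7](=[CH2:3])C(=O)O1`

The ring in which the bonds change has six atoms: C1, C4, C5 and C8 from one partner, C7 and C3 from the other, in the step `O=[N+]([O-])/[CH:8]=[CH:5]/[CH:4]=[CH2:1].O=C1C[C:7](=[CH2:3])C(=O)O1>>O=C1C[C@@:7]2(C(=O)O1)[C@H:8]([N+](=O)[O-])[CH:5]=[CH:4][CH2:1][CH2:3]2`. One partner, `[CH2:1]=[CH:4]/[CH:5]=[CH:8]/[N+](=O)[O-]`, is an open chain of four carbons with the nitro group on C8. The other, `[CH2:3]=[C:7]1CC(=O)OC1=O`, is a five-membered ring with two carbonyl groups, and C7 in that ring carries the methylene end C3. The step drawn here, read from left to right, is a Diels-Alder reaction. Two bonds form, C1-C3 and C8-C7. C4-C5 rises to a double bond, while C1-C4, C5-C8 and C3-C7 each drop to a single bond. The product has a new six-membered ring, and C7 belongs to both rings. The transition state has the endo shape.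

Before I quote a barrier for this step, I want three answers. What number belongs to this one saddle point? How far does it move from one kind of energy to the next? And where does the count start?

Energies are given in electronic energy at ωB97M-V/def2-TZVP//B3LYP-D3(BJ)/def2-SVP in the gas phase, unless something else is named, and a barrier is counted from the separated molecules. The number to start from is a barrier in electronic energy above the separated molecules at ωB97M-V/def2-TZVP//B3LYP-D3(BJ)/def2-SVP in the gas phase that comes to 17.7 kcal/mol. Zero-point energy comes next, and the step then carries a barrier in electronic energy with zero-point energy above the separated molecules at ωB97M-V/def2-TZVP//B3LYP-D3(BJ)/def2-SVP in the gas phase that comes to 19.5 kcal/mol. Enthalpy follows, with a barrier in enthalpy above the separated molecules at ωB97M-V/def2-TZVP//B3LYP-D3(BJ)/def2-SVP in the gas phase that comes to 18.7 kcal/mol. For free energy the step shows a barrier in free energy (harmonic, 1 atm) above the separated molecules at ωB97M-V/def2-TZVP//B3LYP-D3(BJ)/def2-SVP in the gas phase that comes to 33.6 kcal/mol.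

The treatment of low modes after Grimme gives each vibration an entropy between that of a harmonic oscillator and that of a free rotor, the softer vibrations lying closer to the rotor, while zero-point energy and enthalpy stay harmonic. With that treatment the step shows a barrier in free energy (low modes after Grimme, 1 atm) above the separated molecules at ωB97M-V/def2-TZVP//B3LYP-D3(BJ)/def2-SVP in the gas phase that comes to 34.2 kcal/mol. Changing the standard state gives a barrier in free energy (harmonic, 1 M) above the separated molecules at ωB97M-V/def2-TZVP//B3LYP-D3(BJ)/def2-SVP in the gas phase that comes to 31.7 kcal/mol. With the low modes after Grimme, the same change gives a barrier in free energy (low modes after Grimme, 1 M) above the separated molecules at ωB97M-V/def2-TZVP//B3LYP-D3(BJ)/def2-SVP in the gas phase that comes to 32.3 kcal/mol.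

All of these count from the separated molecules. The two partners can also sit together as a complex at the start of the path, and the count can begin there. From that complex the step shows a barrier in electronic energy above the complex of the two partners at ωB97M-V/def2-TZVP//B3LYP-D3(BJ)/def2-SVP in the gas phase that comes to 20.5 kcal/mol. In free energy the same zero gives a barrier in free energy (harmonic, 1 atm) above the complex of the two partners at ωB97M-V/def2-TZVP//B3LYP-D3(BJ)/def2-SVP in the gas phase that comes to 25.6 kcal/mol. With the low modes after Grimme, it gives a barrier in free energy (low modes after Grimme, 1 atm) above the complex of the two partners at ωB97M-V/def2-TZVP//B3LYP-D3(BJ)/def2-SVP in the gas phase that comes to 24.0 kcal/mol.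

How far apart do the two zeros lie? Counted from the complex of the two partners the barrier in electronic energy at B3LYP-D3(BJ)/def2-SVP in the gas phase is 5.2 kcal/mol higher than counted from the separated molecules. The depth of the complex is no sharp number here: in a double-zeta basis close partners borrow each other's basis functions, and that lowers both the complex and the transition state by a few kcal/mol against the separated molecules.

Where does the step lead, once both new bonds stand? The path ends with a reaction energy in electronic energy between the minima at the two ends of the path at B3LYP-D3(BJ)/def2-SVP in the gas phase that comes to -30.3 kcal/mol. The step closes with a reaction energy in electronic energy between the minima at the two ends of the path at ωB97M-V/def2-TZVP//B3LYP-D3(BJ)/def2-SVP in the gas phase that comes to -34.2 kcal/mol.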